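Notes to self on this one. The forecaster had the structures, the bonds that change, the level, the medium and the question, and it had no number from the calculation.

The step as drawn: `C/[CH:11]=[CH:1]/[CH2:2][O:5][c:3]1[cH:10][cH:7][c:6](-c2ccoc2)[cH:12][cH:8]1>>C[C@@H:11]([CH:1]=[CH2:2])[C@@H:10]1[C:3](=[O:5])[CH:8]=[CH:12][C:6](c2ccoc2)=[CH:7]1`.

The step drawn here, read from left to right, is a Claisen-type [3,3]-sigmatropic rearrangement of an allyl vinyl or allyl aryl ether, sulfide or amine.

Reading the left side: O5 links ring carbon C3 to C2 of the chain, and C1-C11 is the alkene of that chain. C11 carries the methyl group. C10 sits next to C3 on the ring and carries hydrogen, while the furyl group stands on C6. Going across to the right side, C10-C11 forms and O5-C2 breaks. C3-O5 and C2-C1 rise to double bonds, and C1-C11 drops to a single bond. In the ring, C10-C3, C10-C7, C3-C8 and C6-C12 drop to single bonds, and C7-C6 and C12-C8 rise to double bonds.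

Now the reasoning from the structures alone. The forecaster reasoned that the ring would have to sacrifice its aromatic character at the transition state. It judged that this sacrifice would set the barrier. The forecaster thought the carbon-oxygen bond would be the weaker partner and would stretch readily. It thought the ring around C10 would resist pyramidalisation. It expected a long C10-C11 distance with a shorter O5-C2 distance. The product should lie above the reactant, and the forecaster reasoned that this would push the transition state toward the product side. It reasoned that the oxygen becoming a carbonyl would keep the step from being very late. It concluded that the transition state would be central.

On to the calculation, with the energy convention settled: unless something else is named, barriers are counted from the reactant at its lowest located minimum and given in free energy (low modes after Grimme, 1 atm), in the gas phase, at ωB97M-V/def2-TZVP//B3LYP-D3(BJ)/def2-SVP.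

The step costs a barrier of 39.2 kcal/mol at ωB97M-V/def2-TZVP//B3LYP-D3(BJ)/def2-SVP in the gas phase, in free energy (low modes after Grimme, 1 atm), above the reactant at its lowest located minimum. The blind forecast of 34.0 kcal/mol for the barrier in free energy (low modes after Grimme, 1 atm) above the reactant at its lowest located minimum at ωB97M-V/def2-TZVP//B3LYP-D3(BJ)/def2-SVP in the gas phase was 5.2 kcal/mol too low. For the step as a whole, the calculation has a 9.4 kcal/mol reaction energy at ωB97M-V/def2-TZVP//B3LYP-D3(BJ)/def2-SVP in the gas phase, in free energy (low modes after Grimme, 1 atm), between the reactant and the product, each at its lowest located minimum.

Next, the geometry of the saddle point, which has a single imaginary frequency of 331i cm-1. The six atoms O5, C3, C10, C11, C1 and C2 make up a chair there. The new bond comes in with a C10-C11 distance of 2.23 Å at the transition state. The forecast of 2.28 Å for C10-C11 was 0.05 Å too long, which counts as a hit. Its product end has a C10-C11 distance of 1.58 Å at the product end of the path.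

Now the second bond of the pair, with an O5-C2 distance of 1.42 Å at the reactant end of the path and an O5-C2 distance of 2.22 Å at the transition state. The forecast of 1.95 Å for O5-C2 was 0.27 Å too short. In the motion across the saddle, of the stretching of the two forming and breaking bonds in the imaginary mode, C10-C11 makes up 56%.

For the electronic side, bond orders are Wiberg bond orders in the IAO basis and charges are IAO charges, at B3LYP-D3(BJ)/def2-SVP. The two key bonds show C10-C11 with a bond order of 0.35 at the transition state and O5-C2 with a bond order of 0.23. Around the chain and the oxygen, the optimised structure has C3-O5 with a bond order of 1.49 and C2-C1 with a bond order of 1.58. The ring carbons give C10-C3 with a bond order of 1.15, C10-C7 with a bond order of 1.28 and C7-C6 with a bond order of 1.51. On the oxygen, the calculation has -0.33 e on O5 at the reactant end of the path, next to -0.45 e on O5 at the transition state.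

Last question: where the saddle point sits along the path. The path has a single stage. C10-C11 has made 39% of its change in bond order at the transition state, and O5-C2 has made 76% of its change in bond order. On average the two forming and breaking bonds stand at 57% of their change in bond order. The blind forecast that the transition state would be central holds: this is a central transition state.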